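The question is how high the barrier of the step `C/[N:1]=[CH:7]/[CH:6]=[C:5](/c1cccc(F)c1)[CH3:2]>>C[NH:1]/[CH:7]=[CH:6]\[C:5](c1cccc(F)c1)=[CH2:2]` stands, where its transition state lies and how the bonds to H2 change along the path.

As drawn, N1 carries a methyl group and is doubly bonded to C7. C7 is joined to C6, and C6 is doubly bonded to C5. C5 carries the fluorophenyl ring and the methyl carbon C2, which holds H2. The atoms C5, C6 and C7 therefore form the chain between C2 and N1. The H2-N1 bond forms and the H2-C2 bond breaks. In the drawing, C2-C5 and C6-C7 each rise to a double bond, while C5-C6 and C7-N1 each drop to a single bond. As drawn, from left to right, this step is a [1,5] sigmatropic shift of hydrogen from a methyl group, cis to the imine carbon and facing the lone pair of nitrogen, to the nitrogen of a 1-azadiene, giving a dienamine.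

From the structures alone, the forecaster expected a high barrier because the hydrogen would have to pass between two atoms far apart in the resting conformation, with the bonding only partly kept at the midpoint. It reasoned that the H2-C2 bond would lengthen noticeably before the H2-N1 bond had much strength, since the carbon-hydrogen bond would be the stronger partner and the nitrogen would accept the hydrogen only once it had moved well out of its original position. The forecaster expected one concerted passage with no intermediate, and it expected the transition state near the middle of the path.

Now follow H2 from C2 toward N1 along the path. Unless the sentence names something else, read every energy as electronic energy at B3LYP-D3(BJ)/def2-SVP in the gas phase and every barrier as measured from the minimum at the reactant end of the path. Throughout, by bond order is meant the Wiberg bond order in the IAO basis.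

Where does the transition state lie? The transition state comes at 43% of the stretch of the path in which the bonds change. The blind forecast that the transition state would be central holds: the two forming and breaking bonds have made 52% of their change in bond order at the transition state, on average: by that measure (under 40% early, over 60% late) it is central; where it lies on the way, in per cent of the stretch, is another measure.

How do H2-C2 and H2-N1 stand relative to each other at that point? H2-C2 and H2-N1 are about equally far along at the transition state. Bond by bond, H2-C2 has made half of its change by 42% of the stretch of the path in which the bonds change, and H2-N1 has made half of its change by 44% of that stretch. Turning to the sequence: the blind forecast that H2-C2 would change before H2-N1 along the path stays open: the calculation does not settle it.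

How high is the transition state? The calculation gives a barrier of 27.7 kcal/mol above the minimum at the reactant end of the path, in electronic energy at ωB97M-V/def2-TZVP//B3LYP-D3(BJ)/def2-SVP in the gas phase. The path itself has a barrier of 24.4 kcal/mol above the minimum at the reactant end of the path, in electronic energy at B3LYP-D3(BJ)/def2-SVP in the gas phase. The blind forecast of 34.0 kcal/mol for the barrier in electronic energy above the minimum at the reactant end of the path at B3LYP-D3(BJ)/def2-SVP in the gas phase was 9.6 kcal/mol too high.

In how many stages does the path run? The blind forecast that the path would run in one stage holds: the path runs in one stage.

Take H2-N1 and H2-C2 next: the point at 53% of the stretch of the path in which the bonds change has an electronic energy at B3LYP-D3(BJ)/def2-SVP in the gas phase of 21.7 kcal/mol above the minimum at the reactant end of the path, with 1.17 Å for H2-N1 (bond order 0.62), 1.55 Å for H2-C2 (0.26). Then H2 remains the atom to watch: the point at 100% of that stretch has an energy of 8.9 kcal/mol, with 1.02 Å for H2-N1 (bond order 0.83), 1.94 Å for H2-C2 (0.05). From the point at 100% of that stretch the energy has 6.4 kcal/mol yet to fall to the minimum at the product end of the path. The step carries a reaction energy of 2.5 kcal/mol between the minima at the two ends of the path, in electronic energy at B3LYP-D3(BJ)/def2-SVP in the gas phase.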